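`C[C@H:1]1O[CH2:7]C[C@H]1O`

Three bonds are in play, and it pays to name them before asking anything else. C1-H1 breaks, C7-H7 breaks, and H1-H7 forms. The starting molecule is `C[C@H]1OCC[C@H]1O`, written with labels as `C[C@H:1]1O[CH2:7]C[C@H]1O`: a five-membered ring holding one oxygen atom, with a methyl group on C1 and a hydroxyl group on the neighbouring ring carbon. C1 and C7 are the two carbons bonded to the ring oxygen, and each gives up one hydrogen. The two hydrogens depart as `[H][H]`. What remains is `C[C:1]1=[O+][CH-:7]C[C@H]1O`, drawn with a double bond from C1 to a positively charged oxygen and a negative formal charge on C7.

What has to be known about such a step? How high is the saddle point above the reactant minimum? How does the number differ from one level of theory to another? A number without its convention tells nothing, and the convention comes before any energy: the level is B3LYP-D3(BJ)/def2-SVP in the gas phase and the energies are given in electronic energy, unless something else is named; a barrier is counted from the minimum at the reactant end of the path.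

The saddle point and the minima on both sides of it were optimised once, and every other level is a single point on those structures. With that settled, the barriers can be set side by side: keeping the structures of the saddle point and of the minima on both sides as B3LYP-D3(BJ)/def2-SVP gave them, the barrier in electronic energy above the minimum at the reactant end of the path in the gas phase is 80.5 kcal/mol at B3LYP-D3(BJ)/def2-SVP, 81.2 kcal/mol at B3LYP/def2-SVP and 88.4 kcal/mol at M06-2X/def2-TZVP.

The next thing to know is where the path ends. At the level of the geometries the products lie at a reaction energy in electronic energy between the minima at the two ends of the path at B3LYP-D3(BJ)/def2-SVP in the gas phase that comes to 78.5 kcal/mol. With the dispersion term left out, the calculation finds a reaction energy in electronic energy between the minima at the two ends of the path at B3LYP/def2-SVP//B3LYP-D3(BJ)/def2-SVP in the gas phase that comes to 78.2 kcal/mol. The third level yields a reaction energy in electronic energy between the minima at the two ends of the path at M06-2X/def2-TZVP//B3LYP-D3(BJ)/def2-SVP in the gas phase that comes to 85.1 kcal/mol.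

Now the shifts in the barrier, each counted against the level of the geometries. What does the dispersion term do to it? Here at B3LYP-D3(BJ)/def2-SVP, in electronic energy, the D3(BJ) dispersion term moves the barrier, counted from the minimum at the reactant end of the path, by 0.7 kcal/mol, which counts as about the same. And what does the step to the third level do? As computed, in electronic energy in the gas phase, the change from B3LYP-D3(BJ)/def2-SVP to M06-2X/def2-TZVP//B3LYP-D3(BJ)/def2-SVP raises the barrier, counted from the minimum at the reactant end of the path, by 7.9 kcal/mol.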